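Looking at `c1(sccc1)/[CH:5]=[CH:4]/C(c1cc(C)c(O)c(C)c1)=O.[CH:6]1[CH:3]=[CH:1]C[CH:7]=1.c1cccc(Nc2c(c(=O)c2=O)Nc2ccccc2)c1>>[C@H:1]12[C@H:4](C(c3cc(c(c(C)c3)O)C)=O)[C@@H:5](c3cccs3)[C@H:7]([CH:6]=[CH:3]1)C2.c1ccccc1Nc1c(c(c1Nc1ccccc1)=O)=O`, the forecaster thought that the cyclopentadiene should add across the carbon-carbon double bond of the aryl enone, and that the diphenylsquaramide would come out unchanged. As drawn, the step is a Diels-Alder reaction of an unsaturated carbonyl compound with a squaramide beside it. In the drawn product, C5-C7 and C4-C1 are new bonds. C4 bears the ketone carbon and C5 bears the thienyl group, while C7 and C1 are the two ends of the diene unit. The forecaster had the drawings, the changing bonds, the method and the questions, and no number.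

The forecaster pictured the diphenylsquaramide binding to the ketone oxygen through its two nitrogen-hydrogen groups. It reasoned that this binding would draw electron density out of the enone. The forecaster expected C5 to be the electrophilic end of the enone, and expected C5-C7 to be the shorter forming bond at the transition state. The forecaster reasoned that C4-C1 should be the longer one, since charge would build up on C4 and flow into the activated carbonyl group. The forecaster argued that the polarised enone should widen the gap between the two lengths.

For the barrier, the forecaster judged the cyclopentadiene a very reactive diene. The enone was expected to be a fairly modest dienophile, since conjugation on both sides would have to be partly given up. The forecaster assumed that attraction between the partners would be gained in the reactants, and that little of it would offset the barrier. It reasoned that the electron-rich aryl group would weaken the acceptor somewhat. Binding of the diphenylsquaramide should ease the barrier by a limited amount.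

Structures and energies are those of OrbMol v2, a neural network potential. The potential approximates ωB97M-V with def2-TZVPD. A small network trained on related steps at the potential's target DFT level corrected both geometries and energies. Barriers are counted from the starting minimum, in gas-phase electronic energy; at the start of the path the molecules form a single complex. The step carries a 19.5 kcal/mol barrier. The blind guess of 15.0 kcal/mol for the barrier was 4.5 kcal/mol too low. The calculation also gives a reaction energy that comes to -16.8 kcal/mol, from the first minimum to the last, with the products still together as one complex. Only one starting arrangement and conformer of the partners was followed.

Now the geometry of the saddle point. The Wiberg bond orders are those of GFN2-xTB. The alkene unit of the substrate shows a bond order of 1.36 for C4-C5 at the transition state. The diene unit of the cyclopentadiene shows a bond order of 1.40 for C7-C6, a bond order of 1.40 for C6-C3 and a bond order of 1.50 for C3-C1.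

The bond at the thienyl-bearing carbon comes next, with a C5-C7 separation of 1.57 Å in the path's last minimum. The optimised structure of the saddle point has a bond order of 0.41 for C5-C7 in the transition state and C5-C7 measuring 2.04 Å in the transition state. The guess of 2.07 Å for C5-C7 ended up 0.03 Å too long.

The bond at the carbon beside the ketone appears in the product with C4-C1 measuring 1.58 Å in the path's last minimum. The saddle point shows a bond order of 0.23 for C4-C1 in the transition state and C4-C1 measuring 2.39 Å in the transition state. The forecast of 2.60 Å for C4-C1 ended up 0.21 Å too long. A hydrogen bond that is not drawn joins a hydrogen on nitrogen of the diphenylsquaramide to a carbonyl oxygen (two bonds from C4) at all three points. A hydrogen bond that is not drawn joins another hydrogen on nitrogen of the diphenylsquaramide to a carbonyl oxygen (two bonds from C4) at all three points. The carbonyl group on the alkene lies under the diene (endo), and the other approach is not told here.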